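The forecaster could see the drawn structures and which bonds change, and could see no number from the calculation: no energy, no length, no charge. The step as drawn is `CC/[CH:1]=[N+:4](\C)[CH2-:6].C/[CH:8]=[CH:5]\OC(F)(F)F>>CC[C@@H:1]1[N:4](C)[CH2:6][C@H:8](C)[C@@H:5]1OC(F)(F)F`. The step drawn here, read from left to right, is a 1,3-dipolar cycloaddition of an azomethine ylide to an alkene. Partner A is `[CH2-:6]/[N+:4](C)=[CH:1]/CC`, which bears C1, N4 and C6, and partner B is `C/[CH:8]=[CH:5]\OC(F)(F)F`, which bears C5 and C8.

Reading the drawing, C1 carries an ethyl group, N4 carries a methyl group and the formal positive charge, and C6 is a bare methylene end with the formal negative charge. On the other molecule, C5 carries the trifluoromethoxy group and C8 carries a methyl group. Two bonds form, C1-C5 and C6-C8, and the product is a five-membered ring that holds N4. C1-N4 drops to a single bond, and C5-C8 drops to a single bond as well.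

The forecaster reasoned that partner A would be a high-energy, strongly nucleophilic dipole with a small orbital gap to almost any alkene. That should make the intrinsic barrier low. Partner B was expected to be only mildly activated. The forecaster judged that the trifluoromethoxy group would withdraw inductively through oxygen, and that its lone pairs would push weakly into the double bond. It thought that the methyl group on C8 would be a mild donor. The forecaster concluded that the alkene would be neither a good acceptor nor a good donor. A barrier somewhat above that of an unsubstituted alkene was therefore expected.

The lengths were weighed next. The forecaster argued that the pairing of C6 and C8, with the smaller groups, should be the more advanced one. It reasoned that C6 would be the most nucleophilic atom of partner A, and that C5 would be the more electrophilic alkene carbon. The forecaster thought that this electronic push would be weak because those two atoms would not bond to each other. It judged that the push would partly oppose the effect of group size. The forecaster concluded that the two bonds would form almost evenly, with C6-C8 slightly shorter than C1-C5. With a low barrier and a strongly exothermic ring closure, the transition state should come early, and both new bonds should be long there.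

The level is ωB97M-V/def2-TZVP//B3LYP-D3(BJ)/def2-SVP in the gas phase, the energies are given in electronic energy and a barrier is counted from the complex of the two partners, unless something else is named. The orbital pair to look at first is the HOMO of partner A at -3.9 eV at B3LYP-D3(BJ)/def2-SVP and the LUMO of partner B at 0.2 eV at B3LYP-D3(BJ)/def2-SVP. The gap from the HOMO of partner A to the LUMO of partner B at B3LYP-D3(BJ)/def2-SVP, 4.1 eV, is smaller than the gap from the HOMO of partner B to the LUMO of partner A at B3LYP-D3(BJ)/def2-SVP, 7.1 eV.

Next comes the height of the step. The calculation gives a barrier that comes to 3.0 kcal/mol in electronic energy above the complex of the two partners at ωB97M-V/def2-TZVP//B3LYP-D3(BJ)/def2-SVP in the gas phase. The blind forecast of 11.0 kcal/mol for the barrier in electronic energy above the complex of the two partners at ωB97M-V/def2-TZVP//B3LYP-D3(BJ)/def2-SVP in the gas phase turned out 8.0 kcal/mol too high. Over the whole step, closing the ring comes to a reaction energy of -68.6 kcal/mol in electronic energy between the minima at the two ends of the path at ωB97M-V/def2-TZVP//B3LYP-D3(BJ)/def2-SVP in the gas phase.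

Now the saddle point itself. The optimised structure has a C1-C5 distance of 2.53 Å at the transition state. The forecast of 2.38 Å for C1-C5 turned out 0.15 Å too short, which counts as a hit. For the other new bond, the same structure has a C6-C8 distance of 2.51 Å. The forecast of 2.24 Å for C6-C8 turned out 0.27 Å too short. C1-C5 at the transition state, 2.53 Å, and C6-C8, 2.51 Å, are about the same. In the finished ring the calculation has a C1-C5 distance of 1.54 Å at the product end of the path and a C6-C8 distance of 1.53 Å.

Distances are one measure, and electrons shared are another. By bond order is meant the Wiberg bond order in the IAO basis, by charge the IAO charge, at B3LYP-D3(BJ)/def2-SVP. The two new bonds show a C1-C5 bond order of 0.20 at the transition state and a C6-C8 bond order of 0.23. The bonds of the starting molecules show a C1-N4 bond order of 1.36, a C5-C8 bond order of 1.66 and a C6-N4 bond order of 1.31.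

Then the charge between the two molecules. In the computed structure, partner A has given up 0.16 e of charge at the transition state, and partner B has taken up 0.16 e of charge at the transition state. Atom by atom, C1 shows a charge of -0.19 e on C1 at the reactant end of the path and a charge of -0.12 e on C1 at the transition state. The methylene end has a charge of -0.39 e on C6 at the reactant end of the path and a charge of -0.33 e on C6 at the transition state. On the alkene side, the oxygen-bearing carbon has a charge of 0.00 e on C5 at the reactant end of the path and a charge of -0.03 e on C5 at the transition state. The methyl-bearing carbon has a charge of -0.14 e on C8 at the reactant end of the path and a charge of -0.16 e on C8 at the transition state.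

How far along the path do the new bonds stand? C1-C5 stands at 18% of its change in bond order, and C6-C8 stands at 20% of its change in bond order. C6-C8 and C1-C5 are about equally far along at the transition state. On average the two forming bonds stand at 19% of their change in bond order at the transition state. The blind forecast that the transition state would be early holds: the saddle point is early.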